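Question: how does the amidine carbon of `[H]/N=C(/N)CC(N)=C(C)C` travel across the neighbouring double bond to give `[H]/N=C(/N)C(C)(C)C(=C)N`, where does the transition state lie on the way, and how high is the climb?

Start with the groups on the reacting atoms, which the labelled reaction `[H]/N=[C:8](/N)[CH2:9][C:5](N)=[C:3](C)C>>[H]/N=[C:8](/N)[C:3](C)(C)[C:5](N)=[CH2:9]` makes plain. C8 is the carbon of an amidine: it carries an imine nitrogen and an amino group. In the reactant it is joined to the methylene carbon C9. C9 in turn is joined to C5, which bears an amino group of its own. C5 is double-bonded to C3, and C3 carries two methyl groups. In the product C8 stands on C3, which then has four carbon neighbours, and C9 is a terminal methylene carbon. Four bonds are involved. C8-C3 forms. C9-C8 breaks. C9-C5 rises to a double bond. C5-C3 drops to a single bond. The reacting atoms C8, C9, C5 and C3 make up a ring of four atoms at the transition state.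

What would one expect from the structures alone? The forecaster reasoned that C3 would act as the nucleophilic end of an enamine pushed by the amino group on C5. It reasoned that C8 would act as an electrophilic carbon able to pass electron density to its imine nitrogen. The forecaster therefore expected C8-C3 to change before C9-C8. It expected a single transition state on a path in two stages, with bond making in one stage and bond cleavage in the other. The forecaster judged that the transition state would be central. On the height, the forecaster argued that shifting a saturated carbon should be costly (a mistaken premise here, since the carbon that shifts, C8, is an unsaturated amidine carbon), that the two methyl groups on C3 should add to the cost, and that the polar pairing should take some of the cost away.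

Now the path itself, followed from the reactant end. Two conventions are needed. For the bonds, by bond order is meant the Wiberg bond order in the IAO basis, by charge the IAO charge. For the energies, what follows is electronic energy at B3LYP-D3(BJ)/def2-SVP in the gas phase wherever nothing else is named, with each barrier counted from the minimum at the reactant end of the path.

Where is the top of the path? The calculation finds that the transition state lies at 50% of the stretch of the path in which the bonds change. The thing to look at there is how C8 is held between its old partner C9 and its new partner C3: 50% into the stretch of the path in which the bonds change, the electronic energy at B3LYP-D3(BJ)/def2-SVP in the gas phase stands at 76.5 kcal/mol above the minimum at the reactant end of the path; C8-C3 is 1.81 Å long (bond order 0.61), C9-C8 is 1.82 Å long (0.61). On the position: the blind forecast that the transition state would be central holds: judged by how far the bond changes have come, the transition state is central.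

How high is that top? The calculation gives a 76.5 kcal/mol barrier in electronic energy above the minimum at the reactant end of the path at B3LYP-D3(BJ)/def2-SVP in the gas phase. A second level on the same geometry gives a 75.2 kcal/mol barrier in electronic energy above the minimum at the reactant end of the path at ωB97M-V/def2-TZVP//B3LYP-D3(BJ)/def2-SVP in the gas phase. On the height: the blind forecast of 34.0 kcal/mol for the barrier in electronic energy above the minimum at the reactant end of the path at B3LYP-D3(BJ)/def2-SVP in the gas phase came out 42.5 kcal/mol too low.

Next, look toward the product end and ask what remains of the link between C8 and the methylene carbon: 96% into the stretch of the path in which the bonds change, the electronic energy at B3LYP-D3(BJ)/def2-SVP in the gas phase stands at 37.5 kcal/mol above the minimum at the reactant end of the path; C8-C3 is 1.58 Å long (bond order 0.91), C9-C8 is 2.32 Å long (0.09).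

Do the two bonds at C8 change in a set sequence? The calculation finds that C8-C3 is half changed at 42% of the stretch of the path in which the bonds change, and that C9-C8 is half changed at 57% of that stretch. On the sequence: the blind forecast that C8-C3 would change before C9-C8 along the path has the numbers leaning in its favour: they put C8-C3 ahead, though not by enough on every measure for a firm call. On the shape of the path: the forecast that the path would run in two stages does not hold: along the path the bonds change in one stage.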